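Notes for later, on one step. The forecaster could see the structures, the bonds that change, the level, the medium and the question asked. It could see no number from the calculation, so every length and energy below was hidden from it.

The step as drawn: `CC[C:9](C(=O)OC)=[N+:8]=[N-:3].Cl[C:4]#[CH:5]>>CC[C@:9]1(C(=O)OC)[N:8]=[N:3][C:4](Cl)=[CH:5]1`.

As drawn, from left to right, this step is a 1,3-dipolar cycloaddition of a diazo compound to an alkyne.

Partner A is `CC[C:9](=[N+:8]=[N-:3])C(=O)OC`, which bears N3, N8 and C9, and partner B is `[CH:5]#[C:4]Cl`, which bears C4 and C5.

Reading the left side: C9 carries an ethyl group and a methyl ester group, and it is double-bonded to N8. N8 bears the formal plus charge and N3 the formal minus charge. On the other molecule, C4 carries the chlorine, C5 carries the hydrogen, and the two are joined by a triple bond. Reading the right side: C9-C5 and N3-C4 form, so a five-membered ring closes through C9, N8, N3, C4 and C5. C9-N8 drops to a single bond. C5-C4 goes from a triple to a double bond. C9 ends up with four ring and substituent bonds to non-hydrogen atoms, and it is a stereocentre in the product.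

Now the reasoning from the structures alone. The forecaster reasoned that C9-C5 would join the softer carbon ends and so be the tighter of the two contacts. It expected N3-C4 to stay stretched by repulsion between the lone pairs of N3 and the chlorine. It also expected weaker overlap at the nitrogen terminus to keep that contact long. For the energy, the forecaster argued that the quaternary centre at C9 should slow the addition. It argued that the ester drawing density from C9 should do the same. It also reasoned that bending the alkyne should cost energy. The forecaster judged the barrier above the complex of the two partners from these costs. The forecaster concluded that the transition state should be early, with both forming bonds still long, the alkyne not yet bent much and the ring closure exothermic.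

On to the calculation. The path runs in one stage. The optimised saddle point has a C9-C5 distance of 2.25 Å at the transition state. The forecast of 2.20 Å for C9-C5 is 0.05 Å shorter than the calculated value and counts as a hit. The other new contact comes out as an N3-C4 distance of 2.29 Å. The forecast of 2.50 Å for N3-C4 is 0.21 Å longer than the calculated value. For scale, the finished ring has a C9-C5 distance of 1.50 Å at the product end of the path and an N3-C4 distance of 1.43 Å.

How far have the bonds come at the saddle point? By bond order is meant the Wiberg bond order in the IAO basis, by charge the IAO charge, at B3LYP-D3(BJ)/def2-SVP. The two new contacts stand at C9-C5 with a bond order of 0.28 at the transition state and N3-C4 with a bond order of 0.25. The old multiple bonds stand at C9-N8 with a bond order of 1.25, C5-C4 with a bond order of 2.50 and N8-N3 with a bond order of 2.31. Measured against the ring, C9-C5 has covered 28% of the way to its product bond order, and N3-C4 has covered 23% of the way to its product bond order. The two forming bonds have made 26% of their change in bond order on average. On the position of the saddle point along the path, the blind forecast that the transition state would be early holds: the transition state is early.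

Next, the electrons passing between the molecules: partner A has given up 0.11 e of charge at the transition state, and partner B has taken up 0.11 e of charge at the transition state.

Energies come last. Unless something else is named, an energy here is an electronic energy at ωB97X-D/def2-TZVP on geometries from B3LYP-D3(BJ)/def2-SVP in the gas phase and a barrier is counted from the complex of the two partners. The frontier orbitals are the place to start. Partner A has the HOMO of partner A at -6.4 eV at B3LYP-D3(BJ)/def2-SVP and the LUMO of partner A at -1.8 eV at B3LYP-D3(BJ)/def2-SVP. Partner B has the HOMO of partner B at -7.5 eV at B3LYP-D3(BJ)/def2-SVP and the LUMO of partner B at 0.9 eV at B3LYP-D3(BJ)/def2-SVP. Crossing between the two molecules, the gap from the HOMO of partner A to the LUMO of partner B at B3LYP-D3(BJ)/def2-SVP, 7.3 eV, is larger than the gap from the HOMO of partner B to the LUMO of partner A at B3LYP-D3(BJ)/def2-SVP, 5.8 eV.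

Then the price of reshaping both molecules for the saddle point, and what their contact pays back. The 18.3 kcal/mol of electronic energy to distort partner A, the 11.1 kcal/mol of electronic energy to distort partner B and the electronic interaction energy of -15.5 kcal/mol between them add up to the barrier of 13.9 kcal/mol in electronic energy above the separated molecules at B3LYP-D3(BJ)/def2-SVP in the gas phase.

Over the whole step, ring included, the calculation has a reaction energy that comes to -47.2 kcal/mol between the minima at the two ends of the path, in electronic energy at ωB97X-D/def2-TZVP//B3LYP-D3(BJ)/def2-SVP in the gas phase.

The climb itself comes out as a 23.5 kcal/mol barrier above the complex of the two partners, in electronic energy at ωB97X-D/def2-TZVP//B3LYP-D3(BJ)/def2-SVP in the gas phase. The blind forecast of 20.0 kcal/mol for the barrier in electronic energy above the complex of the two partners at ωB97X-D/def2-TZVP//B3LYP-D3(BJ)/def2-SVP in the gas phase lies 3.5 kcal/mol under the calculated value.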